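`c1ccc(-[n:4]2[n:8][n:1][c:3](-c3ccncc3)[n:2]2)cc1`

The bonds that have to be made and broken lie in one ring: C3-N1, N4-N8, C3-N2 and N8-N1, all read from `c1ccc(-[n:4]2[n:8][n:1][c:3](-c3ccncc3)[n:2]2)cc1>>c1ccc([N-:4][N+:2]#[C:3]c2ccncc2)cc1.[N:8]#[N:1]`. As drawn, from left to right, this step is a loss of dinitrogen from a 2,5-disubstituted tetrazole to a nitrile imine.

The reactant `c1ccc(-[n:4]2[n:8][n:1][c:3](-c3ccncc3)[n:2]2)cc1` is a tetrazole, a five-membered ring of four nitrogen atoms and one carbon atom. Read round the ring, N4 is bonded to N8, N8 to N1, N1 to C3, C3 to N2, and N2 back to N4. N4 carries a phenyl group. C3, the one ring carbon, carries a pyridine ring, attached through the carbon para to the pyridine nitrogen. N8, N1 and N2 carry no substituent. The two substituted atoms, N4 and C3, are each bonded to N2, while N8 is bonded to N4 and N1 is bonded to C3. The reactant is drawn with no formal charges.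

C3-N1 breaks, and N4-N8 breaks. These are the two bonds that break, and no bond forms between atoms that are apart in the reactant. The two breaks cut N8 and N1 out of the ring as one molecule, dinitrogen, `[N:8]#[N:1]`. In it, N8-N1 is drawn as a triple bond. The atoms N4, N2 and C3 stay joined in an open chain, the other product, `c1ccc([N-:4][N+:2]#[C:3]c2ccncc2)cc1`. In this chain, C3-N2 is drawn as a triple bond. N2 bears a formal positive charge and N4 a formal negative charge, and the chain as a whole is neutral. The phenyl group stays on N4 and the pyridine ring stays on C3, so each end of the chain bears the group that its atom bears in the reactant. The pyridine nitrogen is drawn the same way on both sides of the reaction, with no substituent and no formal charge. No bond of the phenyl ring or of the pyridine ring is among those that change. Dinitrogen carries no substituent and no formal charge.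

Counted from the minimum at the reactant end of the path, the energies are electronic, at B3LYP-D3(BJ)/def2-SVP in the gas phase; how far a bond has come is measured by the share made of its change in Wiberg bond order from end to end of the path. The barrier comes to 38.6 kcal/mol, the reaction energy to +18.4 kcal/mol. The saddle point has C3-N1 at 1.80 Å (bond order 0.50) and N4-N8 at 2.26 Å (bond order 0.26). The 74 steps of its class, computed alike, have a median of 68% for how far the two breaking bonds have come at the saddle point, and eight of ten lie between 67% and 71%; here it is 71% on the mean: this step lies at the upper edge of that span, within a point of its end. Of these steps the half with a reaction energy of +20.4 kcal/mol or under has its saddle points at a median of 68%, the other half at 69%: within a point of each other: in this class the two halves do not part; this step is of the less uphill half. Its class beside two others computed alike, in the order of their median reaction energies; each gives that median and the median of how far the bonds have come at the saddle points: 149 steps of the kind a 1,3-dipolar cycloaddition of a nitrile imine to an alkyne: -107.9 kcal/mol, 15%; 120 steps of the kind a propargyl Claisen-type [3,3]-sigmatropic rearrangement to an allene: -24.9 kcal/mol, 38%; this step's own class, 74 steps: +20.4 kcal/mol, 68%. On a next step of this step's class allow for 3 points to either side of the class's median: eight of ten or more of its steps lie within that.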